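`C[Si](C)(C)[C@H:7]1[CH:3]=[C:8](C(F)(F)F)[O:1]1>>C[Si](C)(C)/[CH:7]=[CH:3]/[C:8](C(F)(F)F)=[O:1]`

`FC(F)(F)[C:8]1=[CH:3][C@@H:7](c2ccccc2)[O:1]1>>FC(F)(F)[C:8](/[CH:3]=[CH:7]/c1ccccc1)=[O:1]`

Read from left to right, both reactions drawn here are of one class: each is a four-electron ring opening of a 2H-oxete.

One group separates the two reactants: the trimethylsilyl member carries a trimethylsilyl group on C7, and the phenyl member carries a phenyl group at that position. Each reactant is a four-membered ring of one oxygen atom and three carbon atoms. Around the ring, O1 is bonded to C7 and C8, C7 to C3 by a single bond, and C3 to C8 by a double bond. Outside the ring, C8 bears a trifluoromethyl group, while C3 and C7 each bear one hydrogen. In both reactions O1-C7 breaks, and no two atoms that stood apart become bonded. C3-C7 rises to a double bond, O1-C8 rises to a double bond, and C8-C3 drops to a single bond. The varied group is attached directly to C7, an atom that has a bond broken, through silicon in the trimethylsilyl member and through a carbon of its benzene ring in the phenyl member. Each product is an open-chain ketone: C8 is the carbonyl carbon and bears the trifluoromethyl group, and C3 and C7 are joined by a carbon-carbon double bond, drawn trans, that links the ketone to the varied group.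

The zero of both barriers is the reactant at its lowest located minimum; no lower barrier is named where the two lie within 1.0 kcal/mol; one set of geometries, from the gas phase, serves both media; electronic energy and the level B3LYP-D3(BJ)/def2-SVP apply to every barrier here.

The trimethylsilyl member's barrier stands at 25.5 kcal/mol and the phenyl member's at 14.9 kcal/mol in the gas phase: the phenyl member has the lower barrier, by 10.6 kcal/mol.

In a conductor-like polarizable continuum model of toluene the barrier is 24.7 kcal/mol for the trimethylsilyl member and 13.6 kcal/mol for the phenyl member, a gap of 11.1 kcal/mol with the phenyl member as the lower.

From the gas phase to the conductor-like model of toluene the trimethylsilyl member's barrier moves by -0.8 kcal/mol and the phenyl member's by -1.3 kcal/mol: the gap (the phenyl member's barrier less the trimethylsilyl member's) goes from -10.6 kcal/mol to -11.1 kcal/mol and so moves by 0.5 kcal/mol.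

Over 368 counted pairs, made of 264 reactions of this class, by size, the median move is 1.0 kcal/mol for a barrier and 0.2 kcal/mol for a gap, and eight gaps of ten move by 0.5 kcal/mol or less; where the gap is called in the gas phase, in 296 pairs, the order holds in the conductor-like model of toluene in 289, turns in none and is too close to call in 7; this pair is one of those counted.

As for a further pair of this class, what the gap is in the gas phase serves as the estimate in the conductor-like model of toluene, and eight of ten stay within 0.5 kcal/mol of that; a single barrier is another matter: its median move, 1.0 kcal/mol, is at least twice the gap's, 0.2 kcal/mol; these numbers are on the change of medium alone, not on how true the continuum model is.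

This pair's gap moves by 0.5 kcal/mol, within the allowance of 0.5 kcal/mol; the order of the two holds, with the phenyl member the lower in the gas phase as in the conductor-like model of toluene.

How often such an estimate holds was counted on some computed cases of the class; for further cases it may hold less often.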